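Start with what sits on the reacting atoms, as drawn: `[CH2:2]=[N+:3]=[N-:7].CCO[C:1](C)=[CH2:5]>>CCO[C@:1]1(C)[CH2:2][N:3]=[N:7][CH2:5]1`.

The step drawn here, read from left to right, is a 1,3-dipolar cycloaddition of a diazo compound to an alkene.

What is the molecule on the left? It is diazomethane, `[CH2:2]=[N+:3]=[N-:7]`, a chain of three atoms: the methylene carbon C2, then N3, then N7. C2 carries two hydrogens and nothing else. N3 bears the formal positive charge, and N7, at the end of the chain, bears the formal negative charge and has no substituent.

And the partner? It is the alkene `[CH2:5]=[C:1](C)OCC`, whose double bond joins C1 to C5. C1 is the substituted end: it carries an ethoxy group, attached through its oxygen, and a methyl group. C5 is a plain methylene end with two hydrogens. The two ends of this double bond therefore differ, and you need to read off which pairing the drawing shows.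

Which end meets which? C2 of the diazo compound meets C1, the carbon with the ethoxy and methyl groups, and the terminal N7 meets the methylene carbon C5. So C2-C1 forms as a new carbon-carbon bond, and N7-C5 forms as a new carbon-nitrogen bond. In the same step, C2-N3 drops to a single bond and C1-C5 drops to a single bond.

What is new in the product, `CCO[C:1]1(C)[CH2:2][N:3]=[N:7][CH2:5]1`? It has a five-membered ring, with a double bond between N3 and N7 and no formal charge on either nitrogen. C1 is now a saturated ring carbon bearing the ethoxy and methyl groups, and C2 and C5 are ring methylene groups.

Counted from the separated molecules: electronic energies, gas phase, geometries from B3LYP-D3(BJ)/def2-SVP throughout.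

-1.3 kcal/mol: by so much this step's barrier moves from M06-2X/def2-TZVP, 25.5 kcal/mol, to ωB97M-V/def2-TZVP, 24.2 kcal/mol.

For that change the class's median is -1.5 kcal/mol over 633 steps computed alike; eight of ten lie between -2.0 kcal/mol and -0.9 kcal/mol; this step lies inside that span.

For a next step of this class computed alike: add the class's median to the barrier at M06-2X/def2-TZVP and allow for 0.6 kcal/mol: so near the sum came to the barrier at ωB97M-V/def2-TZVP in eight of ten or more of these steps.

For this step too the sum came within the allowance: 24.0 kcal/mol, 0.2 kcal/mol from its barrier at ωB97M-V/def2-TZVP.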